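The bonds at stake in `C/[N+:8]([O-:5])=[CH:2]/C1CC1.FC(F)(F)OC[C:3]#[CH:4]>>C[N:8]1[O:5][C:3](COC(F)(F)F)=[CH:4][C@H:2]1C1CC1` are C2-C4 and O5-C3. Both are new bonds, and C2-N8 drops to a single bond. Between C3 and C4 the triple bond of the starting molecule is drawn as a double bond in the product, and N8 and O5 stay joined.

The two reactants repay reading atom by atom. The nitrone `C/[N+:8]([O-:5])=[CH:2]/C1CC1` carries a methyl group on N8, a cyclopropyl ring on C2, a formal negative charge on O5 and a formal positive charge on N8. Its reacting ends are C2 and O5, with N8 between them. The alkyne `FC(F)(F)OC[C:3]#[CH:4]` offers C3 and C4. C4 bears a hydrogen, and C3 bears the side chain, a methylene group joined through oxygen to a trifluoromethyl group. The two ends of the alkyne are therefore distinct, and the fork lies there.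

C3 can join O5, as in the reaction above. Or C3 can join C2, as in `C/[N+:8]([O-:5])=[CH:2]/C1CC1.FC(F)(F)OC[C:3]#[CH:4]>>C[N:8]1[O:5][CH:4]=[C:3](COC(F)(F)F)[C@@H:2]1C1CC1`, where C2-C3 and O5-C4 are the new bonds. Both routes use the same atoms, C2 and O5 of the nitrone, C3 and C4 of the alkyne, and they differ in the pairing alone. Each product has a five-membered ring of N8, O5, C2, C3 and C4. The side chain stands on the ring carbon bonded to O5 in `C[N:8]1[O:5][C:3](COC(F)(F)F)=[CH:4][C@H:2]1C1CC1` and on the ring carbon bonded to C2 in `C[N:8]1[O:5][CH:4]=[C:3](COC(F)(F)F)[C@@H:2]1C1CC1`. In either product N8 keeps its methyl group and C2 keeps its cyclopropyl ring. The two routes go by the names substituted carbon at oxygen path and substituted carbon at carbon path.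

Bond orders are Wiberg bond orders in the IAO basis, at B3LYP-D3(BJ)/def2-SVP. Three questions stand open. How far have the new bonds come at each transition state? How high is each barrier? And do the two new bonds of a path keep pace with each other?

In both paths the reacting atoms form a ring of five atoms at the transition state. Begin with the route that joins O5 to C3. The optimised structure has lengths of 2.16 Å for C2-C4 and 2.14 Å for O5-C3 at the transition state of the substituted carbon at oxygen path. On average the two forming bonds stand at 32% of their change in bond order. Turn now to the route that joins O5 to C4. Here the calculation locates lengths of 2.28 Å for C2-C3 and 2.00 Å for O5-C4 at the transition state of the substituted carbon at carbon path. On average the two forming bonds stand at 31% of their change in bond order.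

With both structures in view, the heights of the two saddle points come next. Unless the sentence names something else, read every energy as electronic energy at ωB97M-V/def2-TZVP on geometries from B3LYP-D3(BJ)/def2-SVP in the gas phase and every barrier as measured from the separated molecules. For the two transition states, the barrier in electronic energy above the separated molecules at ωB97M-V/def2-TZVP//B3LYP-D3(BJ)/def2-SVP in the gas phase on the substituted carbon at oxygen path, 9.2 kcal/mol, and that on the substituted carbon at carbon path, 8.5 kcal/mol, are about the same. How large is the gap between them? The barrier in electronic energy above the separated molecules at ωB97M-V/def2-TZVP//B3LYP-D3(BJ)/def2-SVP in the gas phase of the substituted carbon at carbon path and that of the substituted carbon at oxygen path lie 0.7 kcal/mol apart, which counts as about the same. And the verdict on the two paths? The substituted carbon at carbon path and the substituted carbon at oxygen path lie too close to name a winner.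

What sets the two transition states apart? Begin with their place along the reaction coordinate. The transition state is early in both paths. Do the new bonds of each path keep pace? The synchronicity at the transition state of the substituted carbon at carbon path, 0.94, is larger than that at the transition state of the substituted carbon at oxygen path, 0.88. Bond by bond, O5-C4 and C2-C3 are about equally far along at the transition state of the substituted carbon at carbon path.

What of the two products, the isomeric rings drawn at the start? Between them, the reaction energy in electronic energy between the separate, relaxed molecules of the two sides at ωB97M-V/def2-TZVP//B3LYP-D3(BJ)/def2-SVP in the gas phase on the substituted carbon at carbon path, -53.4 kcal/mol, is lower than that on the substituted carbon at oxygen path, -51.7 kcal/mol. A last comparison stands at the level of the geometries: the barrier in electronic energy above the separated molecules at B3LYP-D3(BJ)/def2-SVP in the gas phase on the substituted carbon at oxygen path, 4.7 kcal/mol, is higher than that on the substituted carbon at carbon path, 3.1 kcal/mol.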